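The bonds to be broken in `C[C@H:3]1[CH:6]=[C:8](c2ncco2)[CH2:4][C:9]1=[O:2]>>C/[CH:3]=[CH:6]\[C:8](c1ncco1)=[CH2:4].[C-:9]#[O+:2]` are C3-C9 and C4-C9. The step drawn here, read from left to right, is a cheletropic loss of carbon monoxide from a cyclic ketone to a diene. The reactant `C[C@H:3]1[CH:6]=[C:8](c2ncco2)[CH2:4][C:9]1=[O:2]` is a ketone built on a five-membered ring of carbon atoms, with one double bond in the ring. C9 is the carbonyl carbon, double-bonded to O2 and tied into the ring by its bonds to C3 and C4. C3 is a stereocentre carrying a methyl group and one hydrogen, and C4 is a methylene carbon. The ring double bond joins C6 to C8, and C8 bears an oxazole ring through the carbon between that ring's nitrogen and oxygen. Two molecules stand on the product side. The diene `[CH2:4]=[C:8](/[CH:6]=[CH:3]\C)c1ncco1` is an open chain, and carbon monoxide `[C-:9]#[O+:2]` consists of C9 and O2, drawn with a formal negative charge on C9 and a formal positive charge on O2. No bond forms between atoms that are unbonded in the reactant. Instead, C3-C6 rises to a double bond, C8-C4 rises to a double bond, and C6-C8 drops to a single bond. C9-O2 rises to a triple bond. In the diene, C4 is a terminal methylene carbon, and the double bond C3-C6 is drawn cis, with the methyl group and C8 on the same side. C3 is no longer a stereocentre. Both reaction energies are differences between the separate, relaxed molecules of the two sides, product side less reactant side; energies, geometries and harmonic frequencies alike come from B3LYP-D3(BJ)/def2-SVP, gas phase; throughout this class one molecule becomes two; 298.15 K, every species an ideal gas at 1 atm. This step's reaction energy: 33.4 kcal/mol in electronic energy, 18.3 kcal/mol in free energy; the correction is -15.1 kcal/mol. -12.5 kcal/mol is the entropy term by itself: splitting one molecule into two trades vibration for translation and rotation; the rest of the correction, -2.6 kcal/mol, is zero-point energy and thermal enthalpy. Across all classes, over 8,144 computed steps in which one molecule becomes two (none larger than 24 non-hydrogen atoms), the median correction is -15.1 kcal/mol, four in five from -17.1 kcal/mol to -13.3 kcal/mol; for a step whose class is not counted, that gives: electronic reaction energy less 15.1 kcal/mol, margin 2.0 kcal/mol. That margin comes from the steps counted, most of which lose a small molecule, and does not hold for every class: many steps that split a molecule take off about 18 kcal/mol. In this class by itself 454 steps are counted: a median correction of -14.8 kcal/mol, with four in five from -15.3 kcal/mol to -14.1 kcal/mol; the step told here stands inside that range. For a further step of the class: take 14.8 kcal/mol off its electronic reaction energy to obtain the one in free energy; margin 0.7 kcal/mol, that range's farthest reach from its median; a margin here is on the correction alone, not on the reaction energy's own accuracy. For this step the coarser estimate, 18.3 kcal/mol, meets the computed value to the tenth. With the class known, 33.4 kcal/mol less 14.8 kcal/mol comes to 18.6 kcal/mol, which leaves 0.3 kcal/mol to the computed 18.3 kcal/mol, inside the class's margin of 0.7 kcal/mol; the nearer estimate is the coarser one. With the geometries unchanged, a better level, ωB97M-V/def2-TZVP, gives this step an electronic reaction energy of +28.3 kcal/mol.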